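`COC(=O)C[S:3]C.CC(C)[C:6](=[O:4])[O:5][OH:9]`

Before anything happens, look at what surrounds the reacting atoms. On one side you have a sulfur, S3, carrying a methyl group and a methylene, and that methylene is attached to a methyl ester group. On the other side you have a chain of two oxygens, O5 and O9, with a hydrogen, H9, at its end. O5 is attached to the carbonyl carbon C6, which also bears the double-bonded O4 and an isopropyl group. Here is the reaction as drawn: `COC(=O)C[S:3]C.CC(C)[C:6](=[O:4])[O:5][OH:9]>>COC(=O)C[S@:3](C)=[O:9].CC(C)[C:6]([OH:4])=[O:5]`. The step drawn here, read from left to right, is an oxidation of a sulfide or thiophene at sulfur by a peracid.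

So the sulfide is `COC(=O)C[S:3]C` and the peracid is `CC(C)[C:6](=[O:4])[O:5][OH:9]`. What happens at sulfur? S3 begins with two carbon neighbours and no oxygen, and the S3-O9 bond forms. Which oxygen of the peracid is it? It is the outer oxygen of the chain, the one bearing H9. That oxygen parts from both of its old neighbours: the O9-O5 bond breaks and the O9-H9 bond breaks. Where does H9 end up? The H9-O4 bond forms, so the hydrogen lands on the oxygen that was double-bonded to carbon. Now look at C6. The C6-O4 bond drops to a single bond, and the O5-C6 bond rises to a double bond. The ester group and the isopropyl group stand outside the list of changing bonds.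

What is new in the products? In `COC(=O)C[S@:3](C)=[O:9]`, S3 bears O9 through a drawn double bond, beside its methyl group and its methylene. The other product, `CC(C)[C:6](=[O:5])[OH:4]`, is a carboxylic acid, with O5 as its carbonyl oxygen and O4 as its hydroxyl oxygen.

Geometries from B3LYP-D3(BJ)/def2-SVP; on them electronic energies in the gas phase, barriers from the separated molecules. This step's barrier is 18.0 kcal/mol at M06-2X/def2-TZVP and 14.8 kcal/mol at ωB97M-V/def2-TZVP: it moves by -3.2 kcal/mol. Among the 68 steps of its class computed alike the median move is -3.1 kcal/mol; between -3.6 kcal/mol and -2.9 kcal/mol lie eight of ten: this step lies inside that span. For a next step of this class computed alike: add the class's median to the barrier at M06-2X/def2-TZVP and allow for 0.5 kcal/mol: in eight of ten or more of these steps the sum lay that near the barrier at ωB97M-V/def2-TZVP. For this step the sum is 14.9 kcal/mol and the barrier at ωB97M-V/def2-TZVP 14.8 kcal/mol: 0.1 kcal/mol apart, within the allowance; taken as it is, the barrier at M06-2X/def2-TZVP misses that at ωB97M-V/def2-TZVP by 3.2 kcal/mol; this step is one of the 68 steps counted.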